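The forecaster had the structures, the bonds that change, the level and the medium. It had no energy, no distance and no charge from the calculation. I start from the same place and write the step down: `CCC/[C:5]([CH2:8]CC)=[O+:4]/[O-:9]>>CCC/[C:5](=[CH:8]/CC)[O:4][OH:9]`.

The step drawn here, read from left to right, is a 1,4-shift of a hydrogen from the syn alkyl group of a carbonyl oxide to its end oxygen.

What can I read off the drawing? C5 is joined to a propyl chain, to C8 and to O4. O4 is joined to O9. O4 bears a formal positive charge and O9 a formal negative one. C8 bears an ethyl chain and H8. On the product side, the former H8 stands on O9. So H8-O9 forms and H8-C8 breaks. C8-C5 rises to a double bond, and C5-O4 drops to a single bond. That much is certain from the drawing. The rest of the forecast was reasoning.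

The forecaster reasoned that the step should run downhill, from a charge-separated oxide to a neutral hydroperoxide. The forecaster thought O9 would be basic enough to take H8 from an alkyl carbon. It reasoned that the ethyl chain on C8 should make H8 easier to remove. The forecaster concluded that these features would give a barrier it could put one figure on.

The geometry came next. The forecaster pictured H8 roughly midway between C8 and O9. It reasoned that H8-O9 would be the shorter distance there, since that bond should be shorter at equilibrium. The forecaster concluded that the transition state would be central.

Now I turn to the calculation, and I settle the energy convention straight away. Barriers are counted from the minimum at the reactant end of the path; unless something else is named they are given in free energy (low modes after Grimme, 1 M), in the gas phase, at ωB97M-V/def2-TZVP//B3LYP-D3(BJ)/def2-SVP.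

How high is the climb? The barrier in free energy (low modes after Grimme, 1 M) above the minimum at the reactant end of the path in the gas phase, always with the saddle point and the minima on both sides as optimised at B3LYP-D3(BJ)/def2-SVP, comes to 15.9 kcal/mol at B3LYP-D3(BJ)/def2-SVP, 17.7 kcal/mol at B3LYP-D3(BJ)/def2-TZVP, 15.5 kcal/mol at PBE0-D3(BJ)/def2-TZVP, 18.6 kcal/mol at ωB97X-D/6-311+G(d,p) and 16.1 kcal/mol at ωB97M-V/def2-TZVP. The blind forecast of 18.0 kcal/mol for the barrier in free energy (low modes after Grimme, 1 M) above the minimum at the reactant end of the path at ωB97M-V/def2-TZVP//B3LYP-D3(BJ)/def2-SVP in the gas phase lies 1.9 kcal/mol over the calculated value and counts as a hit.

Where does the step land? It closes with a reaction energy of -15.0 kcal/mol in free energy (low modes after Grimme, 1 M) between the minima at the two ends of the path at ωB97M-V/def2-TZVP//B3LYP-D3(BJ)/def2-SVP in the gas phase.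

Does a continuum around the molecule touch the climb? I test two media. Going from the gas phase to the SMD (solvation model based on density) continuum model of toluene at B3LYP-D3(BJ)/def2-SVP, in electronic energy, raises the barrier, counted from the reactant at its lowest located minimum, by 1.1 kcal/mol. Going from the gas phase to the SMD (solvation model based on density) continuum model of acetonitrile at B3LYP-D3(BJ)/def2-SVP, in electronic energy, raises the barrier, counted from the reactant at its lowest located minimum, by 2.7 kcal/mol.

Next I take the distances, one bond at a time. I start with the forming bond. The calculation has H8-O9 measuring 0.97 Å at the product end of the path and H8-O9 measuring 1.33 Å at the transition state. The forecast of 1.26 Å for H8-O9 is 0.07 Å shorter than the calculated value and counts as a hit.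

Now the breaking bond. The optimised structures have H8-C8 measuring 1.10 Å at the reactant end of the path and H8-C8 measuring 1.37 Å at the transition state. The forecast of 1.38 Å for H8-C8 is 0.01 Å longer than the calculated value and counts as a hit.

Distances alone will not do, and I need a yardstick now. Charges are IAO charges and bond orders are Wiberg bond orders in the IAO basis, at B3LYP-D3(BJ)/def2-SVP.

I look at the hydrogen in transit. It is held by an H8-O9 bond order of 0.40 at the transition state and an H8-C8 bond order of 0.47. The heavy-atom frame shows a C8-C5 bond order of 1.31 and a C5-O4 bond order of 1.31.

Charges come next, each one read from the same atom at both points. I follow H8 with 0.17 e on H8 at the reactant end of the path, then 0.24 e on H8 at the transition state. The carbon that gives it up has -0.27 e on C8 at the reactant end of the path, then -0.34 e on C8 at the transition state. The oxygen that receives it has -0.47 e on O9 at the reactant end of the path, then -0.39 e on O9 at the transition state.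

What does the motion over the top look like? The saddle point shows a single imaginary frequency of 1577i cm-1. H8-O9 makes up 57% of the stretching of the two forming and breaking bonds in the imaginary mode, and H8-C8 makes up 43% of the stretching of the two forming and breaking bonds in the imaginary mode.

One question remains: how far along are the two bonds? H8-O9 stands at 45% of its change in bond order at the transition state, and H8-C8 stands at 49% of its change in bond order. On average the two forming and breaking bonds stand at 47% of their change in bond order. H8-C8 and H8-O9 are about equally far along at the transition state. Along the path the bonds change in one stage. The blind forecast that the transition state would be central holds: this is a central transition state.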